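I start with the drawing, the way I start with any compound I plan to make: `C/[N:9]=[C:7](\c1ccc(-c2ccoc2)cc1)[N:4]=[N+:8]=[N-:5]>>C[n:9]1[c:7](-c2ccc(-c3ccoc3)cc2)[n:4][n:8][n:5]1`. On the left, N9 carries a methyl group and a double bond to C7. C7 carries a phenyl ring, and that phenyl ring bears a furan ring at its para position. C7 also carries N4, where the azide chain N4, N8, N5 begins. N5 is the end atom of that chain and bears the negative formal charge. On the right, the same atoms make up a ring of five: N9, C7, N4, N8, N5. The methyl group is still on N9, the aryl group is still on C7, and every atom of the left side is present on the right. One bond forms as drawn, N9-N5, and it closes the ring. The step drawn here, read from left to right, is an azide-tetrazole ring closure.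

The drawing gives me the connections and stops there. How high is the climb to the saddle point? How much energy separates the two sides? And how much does each answer depend on the level used? The saddle point and the minima on both sides were optimised at B3LYP-D3(BJ)/def2-SVP, and every other level here is a single point on those same structures. What follows is electronic energy at B3LYP-D3(BJ)/def2-SVP in the gas phase wherever nothing else is named, with each barrier counted from the reactant at its lowest located minimum. For closing the ring, the calculation finds a barrier of 13.0 kcal/mol in electronic energy above the reactant at its lowest located minimum at B3LYP-D3(BJ)/def2-SVP in the gas phase. The step also comes with a reaction energy in electronic energy between the separate, relaxed molecules of the two sides at B3LYP-D3(BJ)/def2-SVP in the gas phase that comes to -18.2 kcal/mol.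

Now I keep the structures and change the level. For the same saddle point the calculation has a barrier of 13.5 kcal/mol in electronic energy above the reactant at its lowest located minimum at PBE0-D3(BJ)/def2-SVP//B3LYP-D3(BJ)/def2-SVP in the gas phase. Set against B3LYP-D3(BJ)/def2-SVP, PBE0-D3(BJ)/def2-SVP//B3LYP-D3(BJ)/def2-SVP moves the barrier, counted from the reactant at its lowest located minimum, by 0.5 kcal/mol, which counts as about the same, both in electronic energy in the gas phase. The two sides of the step stand at a reaction energy in electronic energy between the separate, relaxed molecules of the two sides at PBE0-D3(BJ)/def2-SVP//B3LYP-D3(BJ)/def2-SVP in the gas phase that comes to -23.1 kcal/mol.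

What does ωB97X-D/6-311+G(d,p) make of those structures? The calculation arrives at a barrier of 14.2 kcal/mol in electronic energy above the reactant at its lowest located minimum at ωB97X-D/6-311+G(d,p)//B3LYP-D3(BJ)/def2-SVP in the gas phase. Set against B3LYP-D3(BJ)/def2-SVP, ωB97X-D/6-311+G(d,p)//B3LYP-D3(BJ)/def2-SVP raises the barrier, counted from the reactant at its lowest located minimum, by 1.2 kcal/mol, both in electronic energy in the gas phase. For the two sides, the same structures yield a reaction energy in electronic energy between the separate, relaxed molecules of the two sides at ωB97X-D/6-311+G(d,p)//B3LYP-D3(BJ)/def2-SVP in the gas phase that comes to -22.7 kcal/mol.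

One level remains. What happens to the two answers there? The saddle point now stands at a barrier of 15.1 kcal/mol in electronic energy above the reactant at its lowest located minimum at ωB97X-D/def2-TZVP//B3LYP-D3(BJ)/def2-SVP in the gas phase. The two sides come out with a reaction energy in electronic energy between the separate, relaxed molecules of the two sides at ωB97X-D/def2-TZVP//B3LYP-D3(BJ)/def2-SVP in the gas phase that comes to -22.0 kcal/mol. Set against B3LYP-D3(BJ)/def2-SVP, ωB97X-D/def2-TZVP//B3LYP-D3(BJ)/def2-SVP raises the barrier, counted from the reactant at its lowest located minimum, by 2.2 kcal/mol, both in electronic energy in the gas phase.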